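Student: When `CC=[N+]=[N-]` meets `C=C(C)S(C)(=O)=O`, which way of joining the two does the calculation single out?

Tutor: Let us begin with the atoms, this time with their labels: `C[CH:6]=[N+:9]=[N-:1]` and `CS(=O)(=O)[C:2](C)=[CH2:3]`. In the first molecule, C6 carries a methyl group and one hydrogen, N9 is the central nitrogen and N1 the terminal one. In the second, C2 carries a methyl group and the methylsulfonyl group, and C3 is the methylene end of the double bond. The two ends of the chain, C6 and N1, add across C2 and C3, and a five-membered ring closes.

That can happen in two orientations. One is drawn here: `C[CH:6]=[N+:9]=[N-:1].CS(=O)(=O)[C:2](C)=[CH2:3]>>CS(=O)(=O)[C@:2]1(C)[N:1]=[N:9][C@@H:6](C)[CH2:3]1`. In it, C6-C3 forms and N1-C2 forms. The other is this one: `C[CH:6]=[N+:9]=[N-:1].CS(=O)(=O)[C:2](C)=[CH2:3]>>CS(=O)(=O)[C@@:2]1(C)[C@H:6](C)[N:9]=[N:1][CH2:3]1`. In it, C6-C2 forms and N1-C3 forms. Whichever orientation is taken, C2-C3 drops to a single bond and C6-N9 drops to a single bond.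

Each orientation then splits in two, and the two products differ in their configuration at C2, with C6 as drawn. The first orientation leads by path 1 to `C[C@H]1C[C@](C)(S(C)(=O)=O)N=N1` and by path 2 to `C[C@H]1C[C@@](C)(S(C)(=O)=O)N=N1`. The second leads by path 3 to `C[C@@H]1N=NC[C@@]1(C)S(C)(=O)=O` and by path 4 to `C[C@@H]1N=NC[C@]1(C)S(C)(=O)=O`. That gives four paths under four names, and three questions. How far have the new bonds come at each transition state? How high is each barrier? And what differs between the four transition states?

Take the geometries in turn. At each transition state the reacting atoms form a ring of five atoms. One convention is needed for what comes later: bond orders are Wiberg bond orders in the IAO basis and charges are IAO charges, at B3LYP-D3(BJ)/def2-SVP. Path 1 shows 2.21 Å for C6-C3 and 2.41 Å for N1-C2 at the transition state of path 1. Path 2 shows 2.22 Å for C6-C3 and 2.40 Å for N1-C2 at the transition state of path 2. Path 3 shows 2.30 Å for C6-C2 and 2.16 Å for N1-C3 at the transition state of path 3, and here N1-C3 and C6-C2 are about equally far along at the transition state of path 3. Path 4 shows 2.30 Å for C6-C2 and 2.14 Å for N1-C3 at the transition state of path 4, and here N1-C3 and C6-C2 are about equally far along at the transition state of path 4. As for the position along the path, the transition state is early in all four paths.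

Now the heights. In what follows, energies are given in electronic energy at ωB97M-V/def2-TZVP//B3LYP-D3(BJ)/def2-SVP in the gas phase and a barrier is counted from the separated molecules, unless something else is named. Path 1 has a barrier on path 1 of 9.1 kcal/mol in electronic energy above the separated molecules at ωB97M-V/def2-TZVP//B3LYP-D3(BJ)/def2-SVP in the gas phase. Path 2 has a barrier on path 2 of 7.9 kcal/mol in electronic energy above the separated molecules at ωB97M-V/def2-TZVP//B3LYP-D3(BJ)/def2-SVP in the gas phase. Path 3 has a barrier on path 3 of 7.3 kcal/mol in electronic energy above the separated molecules at ωB97M-V/def2-TZVP//B3LYP-D3(BJ)/def2-SVP in the gas phase. Path 4 has a barrier on path 4 of 8.7 kcal/mol in electronic energy above the separated molecules at ωB97M-V/def2-TZVP//B3LYP-D3(BJ)/def2-SVP in the gas phase. The four together span a range of 1.8 kcal/mol between the lowest and the highest value of the barrier in electronic energy above the separated molecules at ωB97M-V/def2-TZVP//B3LYP-D3(BJ)/def2-SVP in the gas phase in the series.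

Your question comes down to one pair. For paths 3 and 2, the barrier in electronic energy above the separated molecules at ωB97M-V/def2-TZVP//B3LYP-D3(BJ)/def2-SVP in the gas phase of path 2 and that of path 3 lie 0.6 kcal/mol apart, which counts as about the same. In the calculation, path 3 and path 2 lie too close to name a winner.

Next, the two paths within each orientation. For the first orientation, the barrier in electronic energy above the separated molecules at ωB97M-V/def2-TZVP//B3LYP-D3(BJ)/def2-SVP in the gas phase on path 1, 9.1 kcal/mol, is higher than that on path 2, 7.9 kcal/mol. For the second, the barrier in electronic energy above the separated molecules at ωB97M-V/def2-TZVP//B3LYP-D3(BJ)/def2-SVP in the gas phase on path 4, 8.7 kcal/mol, is higher than that on path 3, 7.3 kcal/mol. Across the orientations, going from path 3 to path 1 raises the barrier in electronic energy above the separated molecules at ωB97M-V/def2-TZVP//B3LYP-D3(BJ)/def2-SVP in the gas phase by 1.8 kcal/mol, from 7.3 kcal/mol to 9.1 kcal/mol. For the remaining pair, the barrier in electronic energy above the separated molecules at ωB97M-V/def2-TZVP//B3LYP-D3(BJ)/def2-SVP in the gas phase on path 4, 8.7 kcal/mol, and that on path 1, 9.1 kcal/mol, are about the same.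

What differs at the transition states? N1 takes a different carbon partner in the two orientations, which makes its charge the next thing to look at. Here the calculation sets the paths in pairs: in rising order of the charge on N1 at the transition state: path 1, -0.12 e, and path 2, -0.12 e, about the same; path 3, -0.08 e, and path 4, -0.08 e, about the same.

Now the products, the four rings themselves. The computed values come in rising order of the reaction energy in electronic energy between the separate, relaxed molecules of the two sides at ωB97M-V/def2-TZVP//B3LYP-D3(BJ)/def2-SVP in the gas phase: path 1, -44.7 kcal/mol, and path 2, -44.4 kcal/mol, about the same; path 3, -41.8 kcal/mol; path 4, -39.8 kcal/mol.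

Last, what do paths 3 and 2 show at the level of the geometries? Path 3 has a barrier on path 3 of 1.4 kcal/mol in electronic energy above the separated molecules at B3LYP-D3(BJ)/def2-SVP in the gas phase. Path 2 has a barrier on path 2 of 3.3 kcal/mol in electronic energy above the separated molecules at B3LYP-D3(BJ)/def2-SVP in the gas phase.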